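In the reaction `n1(-c2ccccc2)c(c(C)c(-c2cnn(C)c2)n1)NC(=O)N(c1[c:4]c(Cl)c(cc1CCCOC)Cl)C[CH:9]=[CH2:3]>>c1(c2N(C[CH:9][CH2:3][c:4]2c(Cl)c(c1)Cl)C(=O)Nc1c(c(-c2cn(nc2)C)nn1-c1ccccc1)C)CCCOC`, the radical centre C4 is a ring carbon of the aryl group, flanked by a carbon bearing chlorine and by the carbon bearing nitrogen. A second chlorine stands on the next ring carbon, and a methoxypropyl chain stands on the other neighbour of the nitrogen-bearing carbon. That nitrogen also holds an allyl group and a carbonyl group, and the carbonyl group links it through a second nitrogen to a substituted pyrazole ring. In the allyl group, a methylene joins the nitrogen to C9, and C9 is doubly bonded to the terminal carbon C3, which carries two hydrogens and no other group. What happens here is an attack of an aryl radical on an allyl group that makes a six-membered ring. C3-C4 forms and C3-C9 turns into a single bond, and C9 carries the unpaired electron in the product. No bond breaks as drawn. The new ring holds C4, C3, C9, the methylene carbon, the nitrogen and the carbon bearing nitrogen. How long is C3-C4 at the transition state, and how long is C3-C9 there, beside its length in the reactant? What is the barrier, and how much energy does the step release? The double bond of the allyl group appears as C3-C9 at 1.32 Å in the path's first minimum. The new bond shows up as C3-C4 at 2.36 Å at the saddle, beside C3-C9 of length 1.34 Å at the saddle point. The closed ring has a C3-C4 distance of 1.51 Å at the product end and C3-C9 at 1.49 Å at the path's product end. Now the height of the step: the measure is gas-phase free energy (298 K, 1 atm, low modes treated after Grimme), from the minimum on the reactant side. Energies and structures were produced by OrbMol v2 (a neural network potential). The calculation gives the step a barrier of 2.3 kcal/mol. The computed balance of the ring closure is a -39.0 kcal/mol reaction energy, between the minima at either end. A single initial conformer underlies the barrier. The potential was trained to match ωB97M-V in def2-TZVPD.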